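A fluorine atom and a furan ring share one carbon of the four-membered ring in the reaction as drawn: `O=[C:5]1[CH:3]=[CH:7][C@@:6]1(F)c1ccoc1>>O=[C:5]=[CH:3]/[CH:7]=[C:6](/F)c1ccoc1`. The step drawn here, read from left to right, is an electrocyclic ring opening of a cyclobutenone to a vinylketene.

The reactant, `O=[C:5]1[CH:3]=[CH:7][C@@:6]1(F)c1ccoc1`, has a four-membered ring that runs from C5 through C3, C7 and C6 back to C5, and all four ring atoms carry labels. C5 is the carbonyl carbon: it holds a double bond to the oxygen outside the ring and single bonds to C3 and C6. C3 and C7 each carry one hydrogen and share the one carbon-carbon double bond of the ring. C6 is the saturated ring carbon and a stereocentre as drawn, with C5, C7, the fluorine atom and the furan ring as its four neighbours. The furan ring is joined to C6 through a carbon that has no bond to the furan oxygen, and no atom of that ring carries a label. The fluorine atom and the furan ring therefore stand together on one end of the reacting carbons, and C5, the neighbouring atom across the bond that is lost, bears the oxygen.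

C5-C6 breaks, and this is the one bond lost in the step; no new bond forms between atoms that were unconnected. C5-C3 rises to a double bond. C7-C6 rises to a double bond. C3-C7 drops to a single bond. The product, `O=[C:5]=[CH:3]/[CH:7]=[C:6](/F)c1ccoc1`, is an open chain with no four-membered ring. Its new feature at one end is a ketene unit, in which C5 bears two double bonds and no hydrogen. At the other end, C6 is an alkene carbon bearing the fluorine atom and the furan ring, and it is no longer a stereocentre.

Counted from the minimum at the reactant end of the path; in this class one molecule passes through the saddle point; all at B3LYP-D3(BJ)/def2-SVP in the gas phase, the geometries and harmonic frequencies too. The energy that vibrations keep at absolute zero, the zero-point energy, differs between starting point and saddle point: that difference is added. A correction of -1.5 kcal/mol leads from 22.0 kcal/mol in electronic energy to 20.5 kcal/mol with zero-point energy. Over 96 counted reactions of the class: a median of -1.6 kcal/mol, -1.8 kcal/mol to -1.4 kcal/mol for four in five. What to try on a further reaction of the class: take off 1.6 kcal/mol, allow a margin of 0.2 kcal/mol; at least four cases in five stayed inside that. 22.0 kcal/mol less 1.6 kcal/mol leaves 20.4 kcal/mol; computed: 20.5 kcal/mol; the gap, 0.1 kcal/mol, lies inside the margin.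

How often such an estimate holds was counted on some computed cases of the class; for further cases it may hold less often.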